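A: Start from what the forecaster could see. It had the reactant `C/[CH:9]=[N:4]/C[NH:7][CH:3]=O`, the product `CC(C=O)N1CN1`, the list of bonds that change, and the method. It had no energy, no length and no bond order from the calculation.

B: Then read me the drawings.

A: In the reactant a formyl group hangs on N7. N7 is joined through a methylene group to N4, and N4 is doubly bonded to C9, which carries a methyl group. In the product the formyl carbon C3 stands on C9, and N4, the methylene carbon and N7 make a three-membered ring. With labels the step is `C/[CH:9]=[N:4]/C[NH:7][CH:3]=O>>C[CH:9]([N:4]1C[NH:7]1)[CH:3]=O`.

B: Bond by bond?

A: C3-C9 forms. N7-N4 forms. N7-C3 breaks. C9-N4 drops to a single bond. The reacting atoms C3, C9, N4 and N7 form a ring of four atoms at the transition state.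

B: How did the forecaster get from there to a barrier?

A: The forecaster reasoned that the amide bond is costly to break with no outside nucleophile or acid to help. It reasoned that the small ring of the product and its nitrogen-nitrogen single bond would add to the cost. The forecaster argued that the formyl group has to travel along the chain to reach C9, which should make the arrangement at the saddle point tight. From all this it expected a very high barrier.

B: And the look of the transition state?

A: The forecaster assumed that the product would be much less stable than the reactant. It inferred that the saddle point should therefore look like the product. It expected the carbon-carbon bond to be well on its way to a normal single bond. It expected the amide bond to be stretched clearly past its starting length but not yet severed.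

B: Take the geometry before the energy. Where does the new carbon-carbon bond stand?

A: The optimised saddle point has C3-C9 measuring 1.71 Å at the transition state, and the path ends with C3-C9 measuring 1.53 Å at the product end of the path. The blind forecast of 2.05 Å for C3-C9 at the transition state was 0.34 Å too long.

B: And the amide bond?

A: It begins as N7-C3 measuring 1.37 Å at the reactant end of the path, and at the top of the path the calculation finds N7-C3 measuring 1.73 Å at the transition state. On that distance, the forecast of 1.80 Å for N7-C3 was 0.07 Å too long, which counts as a hit.

B: The ring closure had no guess of its own. What is its distance?

A: The computed structure shows N7-N4 measuring 1.88 Å, and the closed ring has N7-N4 measuring 1.48 Å at the product end of the path.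

B: Lengths alone are hard to set side by side. Are there bond orders?

A: Yes, with one convention: charges are IAO charges and bond orders are Wiberg bond orders in the IAO basis, at B3LYP-D3(BJ)/def2-SVP. Then C3-C9 has covered 73% of the way to its product bond order at the transition state, and N7-N4 has covered 56% of the way to its product bond order. For the amide bond, N7-C3 has covered 51% of the way to its product bond order.

B: And the imine bond, which only changes its order?

A: The saddle point has C9-N4 with a bond order of 1.17.

B: What is the average over the three?

A: In the calculation, the three forming and breaking bonds have made 60% of their change in bond order on average. Also, along the path the bonds change in one stage.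

B: So where on the path does the saddle point lie?

A: As to its place, the blind forecast that the transition state would be late does not hold: the saddle point is central.

B: Now the energies. What is the convention?

A: Throughout, energies are given in electronic energy at ωB97M-V/def2-TZVP//B3LYP-D3(BJ)/def2-SVP in the gas phase, unless something else is named, and a barrier is counted from the minimum at the reactant end of the path.

B: Does the product lie above the reactant?

A: The two minima are separated by a reaction energy of 49.9 kcal/mol in electronic energy between the minima at the two ends of the path at ωB97M-V/def2-TZVP//B3LYP-D3(BJ)/def2-SVP in the gas phase.

B: How high is the climb, and how much does the functional matter?

A: One functional yields a 94.8 kcal/mol barrier in electronic energy above the minimum at the reactant end of the path at B3LYP-D3(BJ)/def2-SVP in the gas phase. A second yields a 98.2 kcal/mol barrier in electronic energy above the minimum at the reactant end of the path at M06-2X/def2-TZVP//B3LYP-D3(BJ)/def2-SVP in the gas phase. The reference value is a 96.3 kcal/mol barrier in electronic energy above the minimum at the reactant end of the path at ωB97M-V/def2-TZVP//B3LYP-D3(BJ)/def2-SVP in the gas phase.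

B: And against that reference?

A: The blind forecast of 65.0 kcal/mol for the barrier in electronic energy above the minimum at the reactant end of the path at ωB97M-V/def2-TZVP//B3LYP-D3(BJ)/def2-SVP in the gas phase was 31.3 kcal/mol too low.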